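`CC(=O)[CH:4]=[N+:1]=[N-:5].CCC/[CH:6]=[CH:7]/C`

I start with the groups. C4 carries an acetyl group and one hydrogen, and it is bonded to N1, which is bonded to the terminal N5. In the other molecule a double bond joins C6 and C7. C6 carries a propyl group and C7 carries a methyl group. I write the step down: `CC(=O)[CH:4]=[N+:1]=[N-:5].CCC/[CH:6]=[CH:7]/C>>CCC[C@@H:6]1[C@@H:4](C(C)=O)[N:1]=[N:5][C@H:7]1C`.

The step drawn here, read from left to right, is a 1,3-dipolar cycloaddition of a diazo compound to an alkene.

Now the bonds. C4-C6 forms. N5-C7 forms in the same step. C6-C7 drops to a single bond, and C4-N1 drops to a single bond. The product holds a ring of five atoms. The path I follow is s-trans at the acetyl group.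

What would one expect from these structures? The forecaster reasoned that the acetyl group conjugates with the diazo unit and that distorting it should cost more energy. The alkene would offer a modest frontier orbital match with no activating group on it. The propyl group on C6 should add a cost where it approaches C4. The forecaster judged the s-trans acetyl group to be comfortable. It concluded that the barrier should be typical of a stabilised diazo compound adding to an unactivated internal alkene. For the overall energy, the forecaster reasoned that trading two pi bonds for two new sigma bonds should be strongly favourable. Lost conjugation and eclipsing among the three ring substituents should temper that gain.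

Now I need an energy. Here the level is ωB97M-V/def2-TZVP//B3LYP-D3(BJ)/def2-SVP in the gas phase, energies are told in electronic energy and a barrier is measured from the separated molecules, save where something else is named. For the climb, the calculation finds a barrier that comes to 20.0 kcal/mol above the separated molecules, in electronic energy at ωB97M-V/def2-TZVP//B3LYP-D3(BJ)/def2-SVP in the gas phase. The blind forecast of 24.0 kcal/mol for the barrier in electronic energy above the separated molecules at ωB97M-V/def2-TZVP//B3LYP-D3(BJ)/def2-SVP in the gas phase turned out 4.0 kcal/mol too high.

I commit to that saddle point and move the zero. The two partners also form a complex, and I can count from there. That start gives a barrier that comes to 25.0 kcal/mol above the complex of the two partners, in electronic energy at ωB97M-V/def2-TZVP//B3LYP-D3(BJ)/def2-SVP in the gas phase.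

Next I want the gap between the two zeros at the geometry's own level. Counted from the complex of the two partners the barrier in electronic energy at B3LYP-D3(BJ)/def2-SVP in the gas phase is 6.2 kcal/mol higher than counted from the separated molecules. Keep basis-set superposition in mind: with a double-zeta basis, partners that sit close use each other's basis functions, so the complex and the saddle point both come out a few kcal/mol too low relative to the separated molecules.

I leave the zero alone now. I keep the structures and swap the level. With the saddle point and the minima on both sides kept as optimised at B3LYP-D3(BJ)/def2-SVP, the barrier in electronic energy above the separated molecules in the gas phase comes to 16.1 kcal/mol at B3LYP-D3(BJ)/def2-SVP, 23.2 kcal/mol at B3LYP/6-31G(d), 19.2 kcal/mol at M06-2X/6-311+G(d,p), 17.8 kcal/mol at PBE0-D3(BJ)/def2-TZVP and 20.0 kcal/mol at ωB97M-V/def2-TZVP.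

I take the shifts one by one. Going from B3LYP-D3(BJ)/def2-SVP to B3LYP/6-31G(d)//B3LYP-D3(BJ)/def2-SVP, in electronic energy in the gas phase, raises the barrier, counted from the separated molecules, by 7.1 kcal/mol. Going from B3LYP-D3(BJ)/def2-SVP to M06-2X/6-311+G(d,p)//B3LYP-D3(BJ)/def2-SVP, in electronic energy in the gas phase, raises the barrier, counted from the separated molecules, by 3.1 kcal/mol. Going from B3LYP-D3(BJ)/def2-SVP to PBE0-D3(BJ)/def2-TZVP//B3LYP-D3(BJ)/def2-SVP, in electronic energy in the gas phase, raises the barrier, counted from the separated molecules, by 1.7 kcal/mol.

Last, I ask where the step leads. I write down a -33.9 kcal/mol reaction energy between the separate, relaxed molecules of the two sides, in electronic energy at ωB97M-V/def2-TZVP//B3LYP-D3(BJ)/def2-SVP in the gas phase. The blind forecast of -30.0 kcal/mol for the reaction energy in electronic energy between the separate, relaxed molecules of the two sides at ωB97M-V/def2-TZVP//B3LYP-D3(BJ)/def2-SVP in the gas phase turned out 3.9 kcal/mol too high. The path gives a -28.7 kcal/mol reaction energy between the minima at the two ends of the path, in electronic energy at ωB97M-V/def2-TZVP//B3LYP-D3(BJ)/def2-SVP in the gas phase. I close with a -21.2 kcal/mol reaction energy between the minima at the two ends of the path, in electronic energy at B3LYP-D3(BJ)/def2-SVP in the gas phase.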